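`CC(=O)OC[C:1](=[CH2:7])[CH2:3][S@@:6](C)=[O:2]`

Look first at what sits around the reacting atoms. The sulfur S6 carries a methyl group and the oxygen O2, and it hangs on the methylene carbon C3. C3 is joined to C1, which bears the acetoxymethyl group and a double bond out to the terminal carbon C7. Here is the step as drawn: `CC(=O)OC[C:1](=[CH2:7])[CH2:3][S@@:6](C)=[O:2]>>CC(=O)OC[C:1]([CH2:7][O:2][S:6]C)=[CH2:3]`.

As drawn, from left to right, this step is a [2,3]-sigmatropic rearrangement of an allylic sulfoxide or selenoxide (the Mislow-Evans type).

What changes? C7-O2 forms and C3-S6 breaks. C1-C3 rises to a double bond, C7-C1 drops to a single bond and S6-O2 drops to a single bond. At the transition state the reacting atoms form a ring of five atoms.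

What would you predict from these structures alone? The forecaster reasoned that a cyclic shift would create no charges and pass through no intermediate. The forecaster thought the acetoxymethyl group on C1 would neither lower nor raise the barrier appreciably. The forecaster argued that the sulfinyl bond would be worth more than the carbon-oxygen bond would gain over the lost carbon-sulfur bond. It concluded that the product should lie above the reactant in energy.

How high is the climb, then? The level is ωB97M-V/def2-TZVP//B3LYP-D3(BJ)/def2-SVP in the gas phase and the energies are given in electronic energy, unless something else is named; a barrier is counted from the reactant at its lowest located minimum. The calculation gives a 29.2 kcal/mol barrier in electronic energy above the reactant at its lowest located minimum at ωB97M-V/def2-TZVP//B3LYP-D3(BJ)/def2-SVP in the gas phase. The blind forecast of 24.0 kcal/mol for the barrier in electronic energy above the reactant at its lowest located minimum at ωB97M-V/def2-TZVP//B3LYP-D3(BJ)/def2-SVP in the gas phase lies 5.2 kcal/mol under the calculated value.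

From where do you count? The reactant end of the path is a starting point of its own, and from that minimum you get a 29.2 kcal/mol barrier in electronic energy above the minimum at the reactant end of the path at ωB97M-V/def2-TZVP//B3LYP-D3(BJ)/def2-SVP in the gas phase.

Now keep the geometries and change the method. The barrier in electronic energy above the reactant at its lowest located minimum in the gas phase, always with the saddle point and the minima on both sides as optimised at B3LYP-D3(BJ)/def2-SVP, comes to 16.1 kcal/mol at B3LYP-D3(BJ)/def2-SVP, 17.4 kcal/mol at B3LYP/6-31G(d), 25.1 kcal/mol at PBE0-D3(BJ)/def2-TZVP, 22.0 kcal/mol at ωB97X-D/def2-SVP and 29.2 kcal/mol at ωB97M-V/def2-TZVP. Three of these can also be read as shifts against the geometry's own level. Take them in turn. Set against B3LYP-D3(BJ)/def2-SVP, B3LYP/6-31G(d)//B3LYP-D3(BJ)/def2-SVP raises the barrier, counted from the reactant at its lowest located minimum, by 1.3 kcal/mol, both in electronic energy in the gas phase. Next, set against B3LYP-D3(BJ)/def2-SVP, ωB97X-D/def2-SVP//B3LYP-D3(BJ)/def2-SVP raises the barrier, counted from the reactant at its lowest located minimum, by 5.9 kcal/mol, both in electronic energy in the gas phase. Then, set against B3LYP-D3(BJ)/def2-SVP, PBE0-D3(BJ)/def2-TZVP//B3LYP-D3(BJ)/def2-SVP raises the barrier, counted from the reactant at its lowest located minimum, by 9.0 kcal/mol, both in electronic energy in the gas phase.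

What happens when a continuum surrounds the molecule? Going from the gas phase to a conductor-like polarizable continuum model of acetonitrile at B3LYP-D3(BJ)/def2-SVP, in electronic energy, raises the barrier, counted from the reactant at its lowest located minimum, by 2.2 kcal/mol. Next, going from the gas phase to the SMD (solvation model based on density) continuum model of acetonitrile at B3LYP-D3(BJ)/def2-SVP, in electronic energy, raises the barrier, counted from the reactant at its lowest located minimum, by 1.3 kcal/mol. Here is a second solvent: going from the gas phase to a conductor-like polarizable continuum model of toluene at B3LYP-D3(BJ)/def2-SVP, in electronic energy, raises the barrier, counted from the reactant at its lowest located minimum, by 1.2 kcal/mol. Its other model completes the round: going from the gas phase to the SMD (solvation model based on density) continuum model of toluene at B3LYP-D3(BJ)/def2-SVP, in electronic energy, moves the barrier, counted from the reactant at its lowest located minimum, by 0.2 kcal/mol, which counts as about the same.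

Where does the step lead? The step shows a 1.6 kcal/mol reaction energy in electronic energy between the minima at the two ends of the path at ωB97M-V/def2-TZVP//B3LYP-D3(BJ)/def2-SVP in the gas phase. The two sides show a 1.6 kcal/mol reaction energy in electronic energy between the separate, relaxed molecules of the two sides at ωB97M-V/def2-TZVP//B3LYP-D3(BJ)/def2-SVP in the gas phase. The calculation also reports a -8.3 kcal/mol reaction energy in electronic energy between the minima at the two ends of the path at B3LYP-D3(BJ)/def2-SVP in the gas phase. The blind forecast of 6.0 kcal/mol for the reaction energy in electronic energy between the separate, relaxed molecules of the two sides at ωB97M-V/def2-TZVP//B3LYP-D3(BJ)/def2-SVP in the gas phase lies 4.4 kcal/mol over the calculated value.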